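The bonds that have to break in `Fc1cc(F)cc([C:7]2=[CH:2][CH2:1][C:5](=[O:4])[CH2:9]2)c1>>[O+:4]#[C-:5].Fc1cc(F)cc([C:7]([CH:2]=[CH2:1])=[CH2:9])c1` are C1-C5 and C9-C5. The step drawn here, read from left to right, is a cheletropic loss of carbon monoxide from a cyclic ketone to a diene. The reactant is a five-membered ring of C7, C2, C1, C5 and C9, with a ketone at C5, whose oxygen is O4, and a ring double bond between C2 and C7. C5 is bonded to C1 and C9 and carries no hydrogen. C1 and C9 are methylene carbons, and C2 bears one hydrogen. C7 bears no hydrogen; it carries a phenyl ring with a fluorine atom at each of the two positions meta to C7. The product side holds two molecules. One is carbon monoxide, made of C5 and O4 alone, where C5-O4 rises to a triple bond, with a formal positive charge on O4 and a formal negative charge on C5. The other is the diene, an open chain of C1, C2, C7 and C9 with methylene ends at C1 and C9. In this chain C1-C2 rises to a double bond, C7-C9 rises to a double bond, and C2-C7 drops to a single bond. No new bond joins two atoms that are unbonded in the reactant. A reaction energy is the difference between the separate, relaxed molecules of the two sides; the energies are electronic, in the gas phase; the geometries come from B3LYP-D3(BJ)/def2-SVP and stay the same at both levels. This step's reaction energy reads 32.1 kcal/mol at B3LYP-D3(BJ)/def2-SVP and 25.3 kcal/mol at B3LYP-D3(BJ)/def2-TZVP, a shift of -6.8 kcal/mol. Within the class, over 454 counted steps, the median shift is -6.3 kcal/mol and eight of ten fall between -6.9 kcal/mol and -5.6 kcal/mol; this step is among those counted and lies inside that span. For a further step in this class, the estimate of the reaction energy at B3LYP-D3(BJ)/def2-TZVP is the value at B3LYP-D3(BJ)/def2-SVP less 6.3 kcal/mol, allowing 0.7 kcal/mol (how far the span above reaches from its median); that margin is on the change of level alone. This step by the rule: 32.1 kcal/mol less 6.3 kcal/mol comes to 25.8 kcal/mol; at B3LYP-D3(BJ)/def2-TZVP the calculation gives 25.3 kcal/mol, a gap of 0.5 kcal/mol, inside the margin.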